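`[H]/N=[C:3](\C)[N+:7](=[CH2:6])[CH2-:4]`

Question: how high is the barrier for the shift of C3 from N7 to C4 in `[H]/N=C(\C)[N+](=C)[CH2-]`, and what does the transition state look like?

The forecaster could see the two drawn structures, the list of bonds that change, the method and the medium. It could see no energy, no length and no bond order. As drawn, the reactant `[H]/N=[C:3](\C)[N+:7](=[CH2:6])[CH2-:4]` has a positive formal charge on N7 and a negative one on the methylene carbon C4. C3 bears an imine nitrogen and a methyl group. In the product `[H]/N=[C:3](\C)[CH2:4][N:7]=[CH2:6]` no formal charge is left. C4-C3 forms and C3-N7 breaks, and C3, C4 and N7 make up a three-membered ring at the transition state, with C6 outside it.

The forecaster reasoned that the pi system of C3 could take up electron density from C4 while the new bond grows. It thought that this should make the group migrate more readily than a plain alkyl group would. The forecaster assumed a high-lying charged starting point, and it expected this and the help of the migrating group to keep the barrier from being extreme. On the geometry, the forecaster argued that a bridged shift should have both partial bonds stretched, so it judged the transition state to be central. It expected the new bond to be longer than the breaking one.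

Now the calculation, geometry to begin with. The new bond comes out with a C4-C3 distance of 1.82 Å at the transition state, against a C4-C3 distance of 1.52 Å at the product end of the path. On this length, the blind forecast of 2.15 Å for C4-C3 at the transition state came out 0.33 Å too long. The bond to nitrogen starts with a C3-N7 distance of 1.47 Å at the reactant end of the path and the optimised saddle point has a C3-N7 distance of 1.54 Å at the transition state. The forecast of 1.92 Å for C3-N7 came out 0.38 Å too long.

How far have the two bonds come? For what comes next, charges are IAO charges and bond orders are Wiberg bond orders in the IAO basis, at B3LYP-D3(BJ)/def2-SVP. The computed structure shows a C4-C3 bond order of 0.51 at the transition state and a C3-N7 bond order of 0.73. Counted as progress, C4-C3 has made 52% of its change in bond order, while C3-N7 has made 21% of its change in bond order. As to the sequence, along the path C4-C3 changes before C3-N7, and the path runs in one stage. On average the two forming and breaking bonds stand at 37% of their change in bond order at the transition state. Regarding the place of the saddle point on the path, the blind forecast that the transition state would be central does not hold: this is an early transition state.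

The charges tell where the electrons of C4 go. The methylene carbon carries -0.41 e on C4 at the reactant end of the path and -0.25 e on C4 at the transition state. The nitrogen has 0.05 e on N7 at the reactant end of the path and -0.06 e on N7 at the transition state.

Last the energies, for which the level is M06-2X/def2-TZVP//B3LYP-D3(BJ)/def2-SVP in the gas phase and the energies are given in electronic energy, unless something else is named; a barrier is counted from the minimum at the reactant end of the path. The two ends of the path are linked by a reaction energy in electronic energy between the minima at the two ends of the path at M06-2X/def2-TZVP//B3LYP-D3(BJ)/def2-SVP in the gas phase that comes to -37.7 kcal/mol. The answer to the opening question is a barrier of 28.9 kcal/mol in electronic energy above the minimum at the reactant end of the path at M06-2X/def2-TZVP//B3LYP-D3(BJ)/def2-SVP in the gas phase. The blind forecast of 27.0 kcal/mol for the barrier in electronic energy above the minimum at the reactant end of the path at M06-2X/def2-TZVP//B3LYP-D3(BJ)/def2-SVP in the gas phase came out 1.9 kcal/mol too low, which counts as a hit.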